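`FC(F)(F)[C:2]1=[C:1](C(F)(F)F)[C@:9]2(c3ccc(Br)cc3)O[C@H:7]1[CH:8]=[CH:4]2>>FC(F)(F)[c:2]1[c:1](C(F)(F)F)[c:9](-c2ccc(Br)cc2)o[cH:7]1.[CH:4]#[CH:8]`

`COC(=O)C[C@:9]12O[C@H:7]([CH:8]=[CH:4]1)[C:2](C(F)(F)F)=[C:1]2C(F)(F)F>>COC(=O)C[c:9]1o[cH:7][c:2](C(F)(F)F)[c:1]1C(F)(F)F.[CH:4]#[CH:8]`

One class holds both reactions shown: taken from left to right as drawn, either one is a retro-Diels-Alder loss of an alkyne from a 7-oxanorbornadiene to a furan.

The 4-bromophenyl member and the (methoxycarbonyl)methyl member share one core on the left-hand side: a six-membered carbon ring of C9, C1, C2, C7, C8 and C4, with an oxygen bridging C9 and C7. C1 and C2 each carry a trifluoromethyl group, C7 carries a hydrogen, and the ring has two double bonds, C1-C2 and C8-C4. Each left-hand side is one molecule. Each right-hand side is two: a furan with C9, the oxygen, C7, C2 and C1 as its five ring atoms, and acetylene, made of C4 and C8.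

Bond changes, the same for both members: C9-C4 breaks and C7-C8 breaks. No pair of atoms unbonded on the left is bonded on the right. In the furan as drawn, C9-C1 rises to a double bond, C2-C7 rises to a double bond and C1-C2 drops to a single bond. C8-C4 is a triple bond in acetylene.

The one changed group sits on C9, an atom whose bonds change, and it stays there on both sides. In the 4-bromophenyl member, C9 bears a benzene ring with bromine para to the point of attachment. In the (methoxycarbonyl)methyl member, C9 bears a methylene carbon, and the ester group hangs on that carbon, one atom further off.

The reaction energies compared come from the single level B3LYP-D3(BJ)/def2-SVP, for the gas phase; lower means further towards the negative; at 1.0 kcal/mol or less apart, two reaction energies are too close to call; both reaction energies are defined alike: the difference between the separate, relaxed molecules of the two sides, with the left-hand side subtracted; reactants and products keep the structures optimised at B3LYP-D3(BJ)/def2-SVP, where their harmonic frequencies are computed as well; the conditions behind a free energy are an ideal gas at 1 atm for each molecule, and 298.15 K; both reactions split one molecule into two; the entropy gained with the new free motion enters only the free energy, with a minus sign.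

In electronic energy, 11.9 kcal/mol is computed as the reaction energy of the 4-bromophenyl member, 14.3 kcal/mol as that of the (methoxycarbonyl)methyl member: the 4-bromophenyl member is lower in reaction energy by 2.4 kcal/mol.

The 4-bromophenyl member has a reaction energy of -2.2 kcal/mol in free energy, the (methoxycarbonyl)methyl member one of -1.1 kcal/mol; the 4-bromophenyl member's reaction energy is the lower of the two, by 1.1 kcal/mol.

On paper, the (methoxycarbonyl)methyl member's reaction forwards and the 4-bromophenyl member's backwards add up to an exchange, whose energy is the (methoxycarbonyl)methyl member's reaction energy less the 4-bromophenyl member's.

On going from electronic energy to free energy the reaction energy of the 4-bromophenyl member shifts by -14.1 kcal/mol, the one of the (methoxycarbonyl)methyl member by -15.4 kcal/mol; the difference was +2.4 kcal/mol and becomes +1.1 kcal/mol: a change of 1.3 kcal/mol.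

From 157 reactions of this class 202 pairs were formed and counted: the median shift of a reaction energy is 15.3 kcal/mol in size, the median change of a difference 0.3 kcal/mol; eight in ten differences change by 1.3 kcal/mol or less; for the 108 pairs that can be ranked in electronic energy, the ranking in free energy is the same in 94, reversed in none and too close to call in 14; that count includes this pair.

If the pair is a new one of this class, carry the difference in electronic energy over unchanged; eight times out of ten the difference in free energy lies within 1.3 kcal/mol of that; the ranking is kept in 94 of 108 ranked pairs; for a single reaction energy the median shift is 15.3 kcal/mol, two times the difference's 0.3 kcal/mol or more; agreement between the two settings is counted; the accuracy of the harmonic treatment is a separate matter.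

This pair's own difference changes by 1.3 kcal/mol between the two settings, within the rule's 1.3 kcal/mol; in electronic energy as in free energy, the lower reaction energy belongs to the 4-bromophenyl member.

How often such an estimate holds was counted on some computed cases of the class; for further cases it may hold less often.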